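`[CH:7]#[CH:5].COc1cccc([S:1][OH:2])c1>>COc1cccc([S@@:1]([CH:5]=[CH2:7])=[O:2])c1`

`[CH:7]#[CH:5].C1CC([S:1][OH:2])C1>>C1CC([S@:1]([CH:5]=[CH2:7])=[O:2])C1`

One class holds both reactions shown: taken from left to right as drawn, either one is a syn addition of a sulfenic acid to an alkyne over five centres, giving the vinyl sulfoxide.

Both reactions have the same alkyne on the left-hand side, ethyne, whose two carbons are C5 and C7. Beside it stands a sulfenic acid, its sulfur S1 bonded to O2, which carries H2. On the right-hand side stands one molecule, the vinyl sulfoxide, in which S1 bears O2 and a vinyl group attached through C5, with the former H2 on C7. The bonds new to the right-hand side are C5-S1 and C7-H2, and O2-H2 is gone. C7-C5 is a triple bond on the left and a double bond on the right; the bond from sulfur to oxygen is drawn single on the left and double on the right. These changes are the same in the 3-methoxyphenyl member and the cyclobutyl member. The one group that differs sits on S1, an atom whose bonds change, on both sides of each reaction. In the 3-methoxyphenyl member S1 is bonded to a carbon of a benzene ring, and the methoxy group stands on that ring, meta to the carbon that holds S1. In the cyclobutyl member S1 is bonded to a carbon of a saturated ring. That ring has four carbons, the benzene ring six.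

Lower means more negative or less positive, and a lower member is named only where the two differ by more than 1.0 kcal/mol; either member's reaction energy is a difference between the separate, relaxed molecules of the two sides: right-hand side less left-hand side; reactants and products keep the structures optimised at B3LYP-D3(BJ)/def2-SVP, at whichever level their energy is computed; only the level changes; the reaction energies stay electronic and in the gas phase.

At M06-2X/def2-TZVP the 3-methoxyphenyl member shows a reaction energy of -28.5 kcal/mol, the cyclobutyl member one of -30.8 kcal/mol: the cyclobutyl member is lower in reaction energy by 2.3 kcal/mol.

For the reaction energy at ωB97M-V/def2-TZVP the calculation returns -31.3 kcal/mol for the 3-methoxyphenyl member and -33.0 kcal/mol for the cyclobutyl member; the cyclobutyl member's reaction energy is the lower of the two, by 1.7 kcal/mol.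

The cyclobutyl member's reaction energy less the 3-methoxyphenyl member's equals the energy of an exchange on paper, in which the cyclobutyl member's reaction runs forwards and the 3-methoxyphenyl member's backwards.

The 3-methoxyphenyl member's reaction energy shifts by -2.8 kcal/mol between M06-2X/def2-TZVP and ωB97M-V/def2-TZVP; the cyclobutyl member's shifts by -2.2 kcal/mol; the difference between the two changes by 0.6 kcal/mol, from -2.3 kcal/mol to -1.7 kcal/mol.

From 172 reactions of this class 217 pairs were formed and counted: 0.2 kcal/mol is the median size of a difference's change, 2.9 kcal/mol that of a reaction energy's shift; in eight pairs out of ten the change is 0.6 kcal/mol or less; 139 pairs can be ranked at M06-2X/def2-TZVP, and at ωB97M-V/def2-TZVP the ranking is unchanged in 132, reversed in none and lost, as too close, in 7; this pair was itself counted.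

For a pair of the class that was not counted, the difference at M06-2X/def2-TZVP is kept as the estimate at ωB97M-V/def2-TZVP, with 0.6 kcal/mol either way covering eight cases out of ten; the lower member stays the lower in 132 of 139 pairs that can be ranked; single reaction energies are shifted at least twice as much, 2.9 kcal/mol against 0.2 kcal/mol in the median; the accuracy of either level is not what these counts test.

This pair: a change of 0.6 kcal/mol in the difference, within the 0.6 kcal/mol that covers eight pairs in ten; at M06-2X/def2-TZVP as at ωB97M-V/def2-TZVP, the lower reaction energy belongs to the cyclobutyl member.

How often such an estimate holds was counted on some computed cases of the class; for further cases it may hold less often.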